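`COC(OC)[C:7](=[O:6])[CH2:5][Si:3](C)(C)C`

Question: how high is the barrier of the step drawn below at each level applied to one set of geometries, and what reaction energy goes with each level?

The carbonyl carbon C7 carries a dimethoxymethyl group on one side and the methylene carbon C5 on the other, and the carbonyl oxygen O6 is bonded to C7. The carbon of the dimethoxymethyl group bears two methoxy groups and one hydrogen. C5 bears Si3, a silicon atom with three methyl groups. Si3 and O6 are therefore linked through a chain of two carbons, C5 and C7.

The reaction as drawn is `COC(OC)[C:7](=[O:6])[CH2:5][Si:3](C)(C)C>>COC(OC)[C:7]([O:6][Si:3](C)(C)C)=[CH2:5]`. As drawn, from left to right, this step is a 1,3-shift of a silyl group from carbon to oxygen. Reading across the arrow, Si3-O6 forms and Si3-C5 breaks. C5-C7 rises to a double bond, and C7-O6 drops to a single bond. On the right, Si3 is bonded to O6 and C5 is a methylene end on C7. The dimethoxymethyl group keeps all its bonds as drawn.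

The saddle point and the minima on both sides were optimised at B3LYP-D3(BJ)/def2-SVP. Each of the other levels is a single point on those geometries. How high is the barrier at the geometry's own level? What do the other three levels give on these structures? What reaction energy belongs to each level? By how much does each level stand off from the geometry's own?

The level is B3LYP-D3(BJ)/def2-SVP in the gas phase and the energies are given in electronic energy, unless something else is named; a barrier is counted from the reactant at its lowest located minimum. For the saddle point of this step, the calculation gives a barrier in electronic energy above the reactant at its lowest located minimum at B3LYP-D3(BJ)/def2-SVP in the gas phase that comes to 39.0 kcal/mol. A single point on the same structures yields a barrier in electronic energy above the reactant at its lowest located minimum at B3LYP/def2-SVP//B3LYP-D3(BJ)/def2-SVP in the gas phase that comes to 37.3 kcal/mol. Next in line comes a barrier in electronic energy above the reactant at its lowest located minimum at PBE0-D3(BJ)/def2-SVP//B3LYP-D3(BJ)/def2-SVP in the gas phase that comes to 37.4 kcal/mol. The series of barriers closes with a barrier in electronic energy above the reactant at its lowest located minimum at ωB97X-D/def2-SVP//B3LYP-D3(BJ)/def2-SVP in the gas phase that comes to 40.2 kcal/mol.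

Now the two ends of the step, `COC(OC)C(=O)C[Si](C)(C)C` and `C=C(O[Si](C)(C)C)C(OC)OC`. They stand apart by a reaction energy in electronic energy between the separate, relaxed molecules of the two sides at B3LYP-D3(BJ)/def2-SVP in the gas phase that comes to -7.2 kcal/mol. The same pair of structures carries a reaction energy in electronic energy between the separate, relaxed molecules of the two sides at B3LYP/def2-SVP//B3LYP-D3(BJ)/def2-SVP in the gas phase that comes to -7.7 kcal/mol. Next comes a reaction energy in electronic energy between the separate, relaxed molecules of the two sides at PBE0-D3(BJ)/def2-SVP//B3LYP-D3(BJ)/def2-SVP in the gas phase that comes to -5.2 kcal/mol. The series closes with a reaction energy in electronic energy between the separate, relaxed molecules of the two sides at ωB97X-D/def2-SVP//B3LYP-D3(BJ)/def2-SVP in the gas phase that comes to -5.1 kcal/mol.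

What remains is the size of each shift, taken in the same order. What does the dispersion term do to the barrier?

At B3LYP-D3(BJ)/def2-SVP, in electronic energy, the D3(BJ) dispersion term raises the barrier, counted from the reactant at its lowest located minimum, by 1.7 kcal/mol. Which way does the next level stand from the geometry's own, and by how much? Set against B3LYP-D3(BJ)/def2-SVP, PBE0-D3(BJ)/def2-SVP//B3LYP-D3(BJ)/def2-SVP lowers the barrier, counted from the reactant at its lowest located minimum, by 1.6 kcal/mol, both in electronic energy in the gas phase. And the remaining level? Set against B3LYP-D3(BJ)/def2-SVP, ωB97X-D/def2-SVP//B3LYP-D3(BJ)/def2-SVP raises the barrier, counted from the reactant at its lowest located minimum, by 1.2 kcal/mol, both in electronic energy in the gas phase.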